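Seeing `S1[C@@H]2[C@H](NC(=O)/C(c3csc(N)n3)=N\OC)C(=O)N2C(=C(C[n+]2cs[c:2]([CH:5]=[CH2:3])c2C)C1)C(=O)[O-].F[C:4](F)F>>C(N[C@H]1[C@H]2SCC(C[n+]3c(C)[c:2](sc3)[CH:5][CH2:3][C:4](F)(F)F)=C(N2C1=O)C(=O)[O-])(=O)/C(=N\OC)c1csc(N)n1`, the forecaster thought of a strongly pyramidal, electrophilic radical reaching for the unsubstituted terminal carbon C3. The drawing shows an attack of a carbon radical on the methylene carbon of a vinyl arene.

What should the step be worth in energy? The forecaster expected a strongly exothermic step, because a strong carbon-carbon bond would replace a weak pi bond. It also expected the radical left at C5 to be stabilised through C2 by the ring.

What should that mean for the transition state? The forecaster concluded that the transition state would be early, with a long forming bond. It reasoned that a polar mismatch should tighten that forming bond somewhat.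

What should the barrier contain? The forecaster reasoned that the pyramidal radical would need only slight reorganisation. It assumed that styrene-like alkenes would offer an easy target for this radical. One factor was expected to work against this. The forecaster argued that the positive charge of the ring would make the alkene a poorer partner for an electrophilic radical. It judged the distant carboxylate too remote to offset much of that effect. The forecaster also assumed that some soft motions would be lost on tightening into the transition state, and that this loss would add to the free energy.

What is the barrier, then? For the energies, the scale is gas-phase free energy (298 K, 1 atm, Grimme's treatment of low modes), from the two partners' complex. Coordinates and energies were taken from OrbMol v2 (a neural network potential). The addition of the trifluoromethyl radical to the substrate faces a 4.2 kcal/mol barrier. The blind forecast of 4.5 kcal/mol for the barrier lies 0.3 kcal/mol over the calculated value. Just one starting arrangement and conformer of the partners was followed.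

What does the whole step amount to? The calculation assigns it a reaction energy of -39.6 kcal/mol from one end of the path to the other.

What happens at the vinyl group? Across the three structures, the computed geometries have C3-C5 at 1.33 Å at the start of the path, then C3-C5 measuring 1.34 Å in the transition structure, then C3-C5 measuring 1.49 Å at the path's product end.

And the link between the vinyl group and the thiazolium ring? The same three structures have C5-C2 measuring 1.47 Å at the reactant end, then C5-C2 measuring 1.46 Å in the transition state, then C5-C2 measuring 1.38 Å in the path's last minimum.

One distance remains, the one between the methylene carbon and the carbon of the radical. The optimised product has a C3-C4 distance of 1.51 Å in the path's last minimum. The saddle point has C3-C4 of length 2.60 Å in the transition state. The guess of 2.35 Å for C3-C4 is 0.25 Å shorter than the calculated value. The potential approximates ωB97M-V in def2-TZVPD.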